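Look at the ring in `COC(=O)OC1=C[C@H](c2ccccc2)N=NC1`: it has six members. Here it is again with its atoms numbered: `COC(=O)O[C:6]1=[CH:9][C@H:1](c2ccccc2)[N:4]=[N:5][CH2:8]1`. What sits on those atoms? C6 carries the carbonate group through an oxygen and is doubly bonded to C9, which bears one hydrogen. C1 is a saturated carbon, bonded to C9, to N4, to the phenyl group and to one hydrogen. N4 and N5 are joined by a double bond. C8 is a methylene, bonded to N5 and to C6, and that closes the ring.

What can leave this molecule? The two nitrogens can, as dinitrogen. For that, C1-N4 breaks, C8-N5 breaks, and N4-N5 rises to a triple bond. Now follow the four carbons that stay behind, the chain C8, C6, C9, C1. C1-C9 rises to a double bond, C6-C8 rises to a double bond, and C9-C6 drops to a single bond. The chain has become a diene, with the phenyl group on C1 and the carbonate group on C6. Neither of those groups has a bond among the changes: each simply rides along on its carbon.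

So where is the fork, if the same bonds change on both sides? It lies in the new double bond C1-C9, and you can tell the two paths apart by name. Here is the Z-alkene path: `COC(=O)O[C:6]1=[CH:9][C@H:1](c2ccccc2)[N:4]=[N:5][CH2:8]1>>COC(=O)O[C:6](/[CH:9]=[CH:1]\c1ccccc1)=[CH2:8].[N:4]#[N:5]`. And here is the E-alkene path: `COC(=O)O[C:6]1=[CH:9][C@H:1](c2ccccc2)[N:4]=[N:5][CH2:8]1>>COC(=O)O[C:6](/[CH:9]=[CH:1]/c1ccccc1)=[CH2:8].[N:4]#[N:5]`. Both start from one and the same reactant, and both release dinitrogen. Compare the two product sides atom by atom, and you will find that the connectivity is identical.

What might you guess from the drawings alone? The forecaster pictured the ring in a boat-like shape, with the phenyl on C1 either outward or inward. It reasoned that the outward phenyl would give the E-alkene path and the inward phenyl the Z-alkene path. Inward, the phenyl would stand close to the hydrogens on C8 and to the carbonate group on C6. It would also twist out of the plane of the forming double bond and lose part of its conjugation. Outward, the phenyl should have none of these costs. The forecaster expected that the E-alkene path would have the lower barrier. The forecaster also guessed a figure for the gap between the two barriers.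

The level is ωB97M-V/def2-TZVP//B3LYP-D3(BJ)/def2-SVP in the gas phase and the energies are given in electronic energy, unless something else is named; a barrier is counted from the reactant at its lowest located minimum. On the order of the two paths, the blind forecast that the E-alkene path would have the lower barrier holds: the barrier in electronic energy above the reactant at its lowest located minimum at ωB97M-V/def2-TZVP//B3LYP-D3(BJ)/def2-SVP in the gas phase on the E-alkene path, 11.7 kcal/mol, is lower than that on the Z-alkene path, 14.1 kcal/mol. The blind forecast of 3.5 kcal/mol for the gap by which the E-alkene path would lie below the other, both barriers taken in electronic energy above the reactant at its lowest located minimum at ωB97M-V/def2-TZVP//B3LYP-D3(BJ)/def2-SVP in the gas phase, came out 1.1 kcal/mol too large, which counts as a hit.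

How far apart do the two saddle points stand? The barrier in electronic energy above the reactant at its lowest located minimum at ωB97M-V/def2-TZVP//B3LYP-D3(BJ)/def2-SVP in the gas phase of the Z-alkene path lies 2.4 kcal/mol above that of the E-alkene path. For the fork you drew at the start, the E-alkene path is favoured over the Z-alkene path, of the paths computed.

Now look past the saddle points, to the separated molecules on the product side. For the two dienes, the reaction energy in electronic energy between the separate, relaxed molecules of the two sides at ωB97M-V/def2-TZVP//B3LYP-D3(BJ)/def2-SVP in the gas phase on the Z-alkene path, -36.2 kcal/mol, is higher than that on the E-alkene path, -38.9 kcal/mol.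

Next, go back to the saddle points themselves, and fix your terms before you compare them: the bond orders are of Wiberg's kind, in the IAO basis and the charges are IAO charges, at B3LYP-D3(BJ)/def2-SVP. Where on each path does the saddle point stand? The transition state is early in both paths. And what do you see when you set the two structures side by side? The two paths are about the same in the mean share of their change in bond order that the two breaking bonds have made, the charge on C1, the charge on C8, the charge on N5, the charge on N4 and the synchronicity, all at the transition state.

One last question for you: how do the two barriers compare at the level of the geometry optimisation itself? The barrier in electronic energy above the reactant at its lowest located minimum at B3LYP-D3(BJ)/def2-SVP in the gas phase on the E-alkene path, 8.6 kcal/mol, is lower than that on the Z-alkene path, 9.9 kcal/mol.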